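`FC(F)(c1n[n:4][c:3](s1)[NH:7][C:5](=[O:1])[c:6]1c(c(CC(C)C)n[n:2]1C)Cl)F`

The pyrazole ring on C5 and the thiadiazole ring on N7 are where we start at the whiteboard. C5 carries O1 and joins the pyrazole through C6, and C6 has the methyl on N2 on one flank and the chlorine-bearing ring carbon on the other. N7 carries H7 and joins the five-membered thiadiazole through C3, with sulfur and N4 beside C3 and a trifluoromethyl group on the far ring carbon.

`FC(F)(c1n[n:4][c:3](s1)[NH:7][C:5](=[O:1])[c:6]1c(c(CC(C)C)n[n:2]1C)Cl)F`

We mark C5-N7 as the moving part. What happens here is a turn about the bond from carbon to nitrogen of an N-aryl amide. We also keep C6-C5 and N7-C3 in view, the two bonds that tie the rings to the amide. OrbMol v2 (a neural network potential) supplied both energies and geometries.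

The forecaster saw the structures, the kind of step and a remark on the starting form, and no number, and began from the electron-poor thiadiazole that the trifluoromethyl group drained further. With H7 beside O1 at the start, the forecaster reasoned, the thiadiazole had to share its side with the pyrazole, where the methyl on N2 and the chlorine crowded it, and the two rings had to twist against each other while the lone pairs of N4 or sulfur lay poorly against the carbonyl dipole. At the end, with C3 beside O1, the whole unit could flatten, the sulfur could make an attractive contact with O1, and H7 could touch the chlorine or the edge of the pyrazole, so the forecaster placed the end clearly lower, with nothing around the molecule to screen those contacts. The barrier looked reduced twice over, the forecaster thought, as N7 shared its lone pair with the electron-poor ring and gave less to C5-O1, while the carbonyl also conjugated with the pyrazole. The strained start also sat higher than the end, which took a further part of the climb away. At the saddle point, the forecaster pictured the lone pair leaving the carbonyl and N7 pyramidalising or conjugating with the ring, and that stretched the axis.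

Now we go to the board with the calculation. OrbMol v2 mimics ωB97M-V/def2-TZVPD. We first place the atoms around the axis. At the start H7 stands on the side of O1, and at the end C3 does. The torsion O1-C5-N7-H7 runs from about 10° through 73° at the transition state to about 180°. The torsion angle O1-C5-N7-C3 is about -160° at the start, -66° at the saddle point and about 0° at the end. At the saddle point H7 and C3 straddle the carbonyl plane and lean toward O1.

Gas-phase electronic energy is meant, counted from the starting form. The path passes over a saddle point 11.8 kcal/mol above the start. The path began from a single starting conformer. The second minimum sits 6.9 kcal/mol below the first. We also write down 18.7 kcal/mol for the reverse step.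

Now we look at the axis itself. At the start C5-N7 is 1.38 Å, at the transition state 1.44 Å, at the end 1.37 Å. C5-O1 is 1.21 Å at the start, 1.20 Å in the transition state and 1.22 Å at the end. At the start the sum of the three bond angles at N7 is 359°, at the transition state about 345°, at the end 360°. Only one of the two ways over the top was followed. The rings come next, and we follow each of them through the three points. C6-C5 turns as well on the way. The twist about C6-C5 (zero when flat) moves from about 45° through about 5° at the saddle point to about 15°. The twist about N7-C3 (zero when flat) moves from about 10° through about 30° at the saddle to about 0°.

We end by scoring the forecast against these figures. For the barrier the forecast came to 11.0 kcal/mol, 0.8 kcal/mol too low. The forecast of -7.0 kcal/mol for the end minus the start proved 0.1 kcal/mol too low. The guess of 1.44 Å for the axis at the saddle point met the computed value.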